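`[cH:2]1[cH:3][n:6][n:1][cH:8][n:7]1.CC/[CH:11]=[CH:9]/[N+](=O)[O-]>>CC[C@@H:11]1[C@@H:8]2[N:1]=[N:6][C@@H:3]([CH:2]=[N:7]2)[C@H:9]1[N+](=O)[O-]`

`[cH:2]1[cH:3][n:6][n:1][cH:8][n:7]1.CC(C)/[CH:11]=[CH:9]/[N+](=O)[O-]>>CC(C)[C@@H:11]1[C@@H:8]2[N:1]=[N:6][C@@H:3]([CH:2]=[N:7]2)[C@H:9]1[N+](=O)[O-]`

Taken from left to right as drawn, each of the two reactions is a Diels-Alder reaction of an azine with an alkene or allene.

The two reactions differ in one group, the group on C11: an ethyl group in the ethyl member, an isopropyl group in the isopropyl member. The left-hand side of each reaction holds two molecules. One is the same in both members: a six-membered ring of C2, C3, N6, N1, C8 and N7, with three nitrogen atoms. The other is an alkene with a C9-C11 double bond, a nitro group on C9 and the varied group on C11. The right-hand side holds one molecule, a bicycle in which C3 and C8 are linked by three two-atom bridges: N6-N1, C2-N7 and C9-C11. Two bonds are new on the right-hand side: C3-C9 forms and C8-C11 forms. C9-C11 drops to a single bond. N6-N1 rises to a double bond, as does C2-N7. C3-N6, N1-C8, C2-C3 and C8-N7 each drop to a single bond. No two atoms bonded on the left-hand side are separated on the right-hand side. The varied group stands directly on an atom whose bonds change: on the left-hand side on C11 at one end of the double bond, on the right-hand side on C11 as a ring atom bonded to C8 and C9.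

What is compared throughout is the electronic reaction energy in the gas phase; for both members the reaction energy is taken between the separate, relaxed molecules of the two sides, right-hand side less left-hand side; a difference of 1.0 kcal/mol or less is too close to call; above that, the lower reaction energy is the more negative or less positive one; the structures of reactants and products were optimised once, at B3LYP-D3(BJ)/def2-SVP, and both levels use them.

The ethyl member has a reaction energy of -3.7 kcal/mol at B3LYP/def2-SVP, the isopropyl member one of -2.6 kcal/mol, so that the ethyl member lies 1.1 kcal/mol lower.

At B3LYP-D3(BJ)/def2-SVP the ethyl member shows a reaction energy of -13.8 kcal/mol, the isopropyl member one of -14.0 kcal/mol; the two differ by 0.2 kcal/mol: too close to call.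

Subtracting the ethyl member's reaction energy from the isopropyl member's gives the energy of a formal exchange: the isopropyl member's reaction forwards, the ethyl member's backwards.

The step from B3LYP/def2-SVP to B3LYP-D3(BJ)/def2-SVP changes the reaction energy of the ethyl member by -10.1 kcal/mol and that of the isopropyl member by -11.4 kcal/mol: the difference goes from +1.1 kcal/mol to -0.2 kcal/mol, a change of 1.3 kcal/mol.

In this class, where 319 pairs of 277 reactions are counted, this change of level shifts a reaction energy by 10.3 kcal/mol and the difference within a pair by 1.0 kcal/mol, median sizes; in eight pairs out of ten the difference changes by at most 2.0 kcal/mol; a lower member is named at B3LYP/def2-SVP in 261 pairs; at B3LYP-D3(BJ)/def2-SVP that member stays lower in 209, gives way in 1, and the call is too close in 51; this pair was itself counted for the class.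

If a further pair from the class is to be judged, the difference at B3LYP/def2-SVP is kept as the estimate at B3LYP-D3(BJ)/def2-SVP, with 2.0 kcal/mol either way covering eight cases out of ten; of the 261 ranked pairs the ranking survives in 209; for a single reaction energy the median shift is 10.3 kcal/mol: at least twice a difference's 1.0 kcal/mol; the 2.0 kcal/mol reflects how the differences scatter, not how accurate either level is.

The rule, applied to this pair, misses by 1.3 kcal/mol, within the 2.0 kcal/mol allowed; the ethyl member lies lower at B3LYP/def2-SVP, while at B3LYP-D3(BJ)/def2-SVP no lower member can be named.

How often such an estimate holds was counted on some computed cases of the class; for further cases it may hold less often.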